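`O=C(C(F)(F)F)[C:5]1=[CH:2][CH:7]=[CH:1][C@@H:3]1[SiH3:9]>>O=C(C(F)(F)F)[C:5]1([SiH3:9])[CH:2]=[CH:7][CH:1]=[CH:3]1`

`CO[C:5]1=[CH:2][CH:7]=[CH:1][C@@H:3]1[SiH3:9]>>CO[C:5]1([SiH3:9])[CH:2]=[CH:7][CH:1]=[CH:3]1`

The two reactions shown share their class: either one, taken from left to right as drawn, is a [1,5]-sigmatropic shift of a silyl group around a cyclopentadiene ring.

The trifluoroacetyl member and the methoxy member are built on the same frame: a ring of five carbons that carries a silyl group and one other group. On the left-hand side of each reaction stands a cyclopentadiene with the silyl group, through Si9, on C3, the ring carbon that also carries a hydrogen, and with the other group on C5. Its ring double bonds are C5-C2 and C7-C1. On the right-hand side stands a cyclopentadiene in which C5 carries both groups and C3 is a doubly bonded ring carbon with its hydrogen. The bond changes are the same in both reactions. Si9-C5 is the new bond and Si9-C3 is lost. C3-C1 and C2-C7 rise to double bonds, and C5-C2 and C7-C1 drop to single bonds. The one group that changes is the group on C5: the trifluoroacetyl member has a trifluoroacetyl group, joined through its carbonyl carbon, and the methoxy member has a methoxy group, joined through its oxygen. On both sides this group stands directly on C5, an atom whose bonds change, and on the left-hand side C5 is bonded to C3.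

Two reaction energies within 1.0 kcal/mol of each other are too close to call; otherwise the more negative one is named as the lower; the same structures, optimised at B3LYP-D3(BJ)/def2-SVP, are used for both kinds of energy, and the harmonic frequencies come from that level; the reaction energies compared come from the single level B3LYP-D3(BJ)/def2-SVP, for the gas phase; for both members the reaction energy is taken between the reactant and the product, each at its lowest located minimum, right-hand side less left-hand side; in the free energies the temperature is 298.15 K and each molecule is an ideal gas at 1 atm.

In electronic energy the reaction energy of the trifluoroacetyl member is 8.5 kcal/mol and that of the methoxy member 14.8 kcal/mol; the two differ by 6.3 kcal/mol, with the trifluoroacetyl member the lower.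

For the reaction energy in free energy the calculation returns 8.9 kcal/mol for the trifluoroacetyl member and 14.6 kcal/mol for the methoxy member; the two differ by 5.7 kcal/mol, with the trifluoroacetyl member the lower.

Run the methoxy member's reaction forwards and the trifluoroacetyl member's backwards, on paper: the energy of that exchange is the methoxy member's reaction energy less the trifluoroacetyl member's.

Between electronic energy and free energy the shifts in reaction energy are +0.4 kcal/mol for the trifluoroacetyl member, -0.2 kcal/mol for the methoxy member; the difference reads +6.3 kcal/mol in electronic energy and +5.7 kcal/mol in free energy and so changes by 0.6 kcal/mol.

The count for this class covers 127 pairs built from 106 reactions: one reaction energy shifts by 0.3 kcal/mol and a pair's difference by 0.4 kcal/mol (median sizes); in eight pairs out of ten the difference changes by 0.7 kcal/mol at most; ranking is possible in electronic energy for 108 pairs: in free energy the ranking comes out the same in 98, opposite in none, too close to call in 10; that count includes this pair.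

In the case of one more pair from this class, take the difference in free energy to be its value in electronic energy: within 0.7 kcal/mol of that value eight times out of ten; the ranking is kept in 98 of 108 ranked pairs; single reaction energies are shifted no more than differences in this class: 0.3 kcal/mol against 0.4 kcal/mol in the median; the counts compare one setting with the other and give no verdict on the harmonic treatment.

This pair's own difference changes by 0.6 kcal/mol between the two settings, within the rule's 0.7 kcal/mol; the trifluoroacetyl member stays the lower member, in electronic energy and in free energy.

How often such an estimate holds was counted on some computed cases of the class; for further cases it may hold less often.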